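Let us put the step on the board: `[N-:3]=[N+:7]=[O:9].C[C:5](C1OCCO1)=[CH2:1]>>C[C@:5]1(C2OCCO2)[N:3]=[N:7][O:9][CH2:1]1`. Start at the alkene. C5 carries a methyl group and the ring carbon of a five-membered acetal ring, with both ring oxygens on that carbon, while C1 is a methylene end. On the other partner, N3 is the terminal nitrogen with the formal negative charge, N7 is the central nitrogen with the formal positive charge, and O9 is the oxygen at the other end. Two bonds form, N3-C5 and O9-C1, and they close a ring of C5, N3, N7, O9 and C1. In the drawn product C1-C5 drops to a single bond and O9-N7 drops to a single bond.

The step drawn here, read from left to right, is a 1,3-dipolar cycloaddition of nitrous oxide to an alkene.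

How high should the climb be? The forecaster judged that bending this stable linear dipole would cost a great deal. It expected a weak orbital match between the dipole and an ordinary alkene. The forecaster reasoned that the two substituents on C5 would push the barrier up, since C5 would become a quaternary centre. And the energy of the whole step? The forecaster reasoned that trading two pi bonds for two sigma bonds should pay off. It expected the fragile nitrogen-oxygen single bond of the product to give part of that back. The net step should still run downhill.

Now for numbers. What follows is electronic energy at ωB97M-V/def2-TZVP on geometries from B3LYP-D3(BJ)/def2-SVP in the gas phase, with each barrier counted from the separated molecules, wherever nothing else is named. The calculation gives a 28.8 kcal/mol barrier above the separated molecules, in electronic energy at ωB97M-V/def2-TZVP//B3LYP-D3(BJ)/def2-SVP in the gas phase. The blind forecast of 30.0 kcal/mol for the barrier in electronic energy above the separated molecules at ωB97M-V/def2-TZVP//B3LYP-D3(BJ)/def2-SVP in the gas phase lies 1.2 kcal/mol over the calculated value and counts as a hit.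

Now we vary the method: the barrier in electronic energy above the separated molecules in the gas phase, always with the saddle point and the minima on both sides as optimised at B3LYP-D3(BJ)/def2-SVP, comes to 23.6 kcal/mol at B3LYP-D3(BJ)/def2-SVP, 24.2 kcal/mol at PBE0-D3(BJ)/def2-SVP, 26.7 kcal/mol at PBE0-D3(BJ)/def2-TZVP, 28.2 kcal/mol at ωB97X-D/def2-SVP and 28.8 kcal/mol at ωB97M-V/def2-TZVP. We take the shifts one at a time. With B3LYP-D3(BJ)/def2-SVP as the reference, PBE0-D3(BJ)/def2-SVP//B3LYP-D3(BJ)/def2-SVP moves the barrier, counted from the separated molecules, by no more than 0.6 kcal/mol, in electronic energy in the gas phase: the two values count as about the same. Next on the board, with B3LYP-D3(BJ)/def2-SVP as the reference, PBE0-D3(BJ)/def2-TZVP//B3LYP-D3(BJ)/def2-SVP gives a barrier, counted from the separated molecules, that is 3.1 kcal/mol higher, in electronic energy in the gas phase. Third, with B3LYP-D3(BJ)/def2-SVP as the reference, ωB97X-D/def2-SVP//B3LYP-D3(BJ)/def2-SVP gives a barrier, counted from the separated molecules, that is 4.6 kcal/mol higher, in electronic energy in the gas phase.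

Solvent comes in at the end. At B3LYP-D3(BJ)/def2-SVP, in electronic energy, a conductor-like polarizable continuum model of acetonitrile in place of the gas phase moves the barrier, counted from the separated molecules, by 0.3 kcal/mol: the two values count as about the same. Keeping that solvent with the second model, at B3LYP-D3(BJ)/def2-SVP, in electronic energy, the SMD (solvation model based on density) continuum model of acetonitrile in place of the gas phase lowers the barrier, counted from the separated molecules, by 1.3 kcal/mol. Turning to the other solvent, at B3LYP-D3(BJ)/def2-SVP, in electronic energy, a conductor-like polarizable continuum model of toluene in place of the gas phase moves the barrier, counted from the separated molecules, by 0.2 kcal/mol: the two values count as about the same. With its second model, at B3LYP-D3(BJ)/def2-SVP, in electronic energy, the SMD (solvation model based on density) continuum model of toluene in place of the gas phase moves the barrier, counted from the separated molecules, by 0.9 kcal/mol: the two values count as about the same.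

Where does the step lead? The path ends on a -10.4 kcal/mol reaction energy between the minima at the two ends of the path, in electronic energy at ωB97M-V/def2-TZVP//B3LYP-D3(BJ)/def2-SVP in the gas phase. The same two minima give a -4.5 kcal/mol reaction energy between the minima at the two ends of the path, in electronic energy at B3LYP-D3(BJ)/def2-SVP in the gas phase. The separated sides come to a -13.7 kcal/mol reaction energy between the separate, relaxed molecules of the two sides, in electronic energy at ωB97M-V/def2-TZVP//B3LYP-D3(BJ)/def2-SVP in the gas phase. The blind forecast of -14.0 kcal/mol for the reaction energy in electronic energy between the separate, relaxed molecules of the two sides at ωB97M-V/def2-TZVP//B3LYP-D3(BJ)/def2-SVP in the gas phase lies 0.3 kcal/mol under the calculated value and counts as a hit.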